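Question: how does the barrier for the fragmentation of `[O:4]=[C:6]1[CH2:7][NH:2][CH2:9][C@@H:1]1O` into three molecules move when the energies of the saddle point and of the minima beside it are taken at other levels?

At the saddle point the reacting atoms form a ring of five atoms: C1, C6, C7, N2 and C9. With labels the step is written `O[C@@H:1]1[C:6](=[O:4])[CH2:7][NH:2][CH2:9]1>>[O+:4]#[C-:6].[NH:2]=[CH2:7].O[CH:1]=[CH2:9]`. The drawn structures tell what must happen. C6 is the carbonyl carbon and holds O4; its neighbours in the reactant are C1, which bears the hydroxyl group, and the methylene carbon C7. C1-C6 breaks and C7-C6 breaks, so C6 leaves with O4 as `[C-]#[O+]`. Across from it, C9-N2 breaks. What remains falls into two pieces. N2-C7 rises to a double bond and gives `C=N`. C1-C9 rises to a double bond and gives `[CH2:9]=[CH:1]O`, with the hydroxyl group still on C1. Three single bonds are lost in the same step, and one molecule becomes three.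

The structures were found at B3LYP-D3(BJ)/def2-SVP in the gas phase. How high is the barrier there, and what do the other levels make of it? A convention comes before any energy: unless something else is named, an energy here is an electronic energy at B3LYP-D3(BJ)/def2-SVP in the gas phase, and a barrier is counted from the minimum at the reactant end of the path.

For the climb to the saddle point the calculation gives a barrier in electronic energy above the minimum at the reactant end of the path at B3LYP-D3(BJ)/def2-SVP in the gas phase that comes to 68.8 kcal/mol. Switching off the dispersion term, the calculation gives a barrier in electronic energy above the minimum at the reactant end of the path at B3LYP/def2-SVP//B3LYP-D3(BJ)/def2-SVP in the gas phase that comes to 69.3 kcal/mol. Next the calculation gives a barrier in electronic energy above the minimum at the reactant end of the path at M06-2X/def2-TZVP//B3LYP-D3(BJ)/def2-SVP in the gas phase that comes to 72.3 kcal/mol. The fourth value from the calculation is a barrier in electronic energy above the minimum at the reactant end of the path at ωB97M-V/def2-TZVP//B3LYP-D3(BJ)/def2-SVP in the gas phase that comes to 75.0 kcal/mol.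

What does the fragmentation cost from one end of the path to the other? The calculation gives a reaction energy in electronic energy between the minima at the two ends of the path at B3LYP-D3(BJ)/def2-SVP in the gas phase that comes to 36.3 kcal/mol. It also gives a reaction energy in electronic energy between the minima at the two ends of the path at B3LYP/def2-SVP//B3LYP-D3(BJ)/def2-SVP in the gas phase that comes to 33.6 kcal/mol. Then comes a reaction energy in electronic energy between the minima at the two ends of the path at M06-2X/def2-TZVP//B3LYP-D3(BJ)/def2-SVP in the gas phase that comes to 34.2 kcal/mol, and then a reaction energy in electronic energy between the minima at the two ends of the path at ωB97M-V/def2-TZVP//B3LYP-D3(BJ)/def2-SVP in the gas phase that comes to 33.9 kcal/mol.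

How much does each change of level move the barrier? According to the calculation, at B3LYP-D3(BJ)/def2-SVP, in electronic energy, the D3(BJ) dispersion term moves the barrier, counted from the minimum at the reactant end of the path, by 0.4 kcal/mol, which counts as about the same. As the calculation has it, going from B3LYP-D3(BJ)/def2-SVP to M06-2X/def2-TZVP//B3LYP-D3(BJ)/def2-SVP, in electronic energy in the gas phase, raises the barrier, counted from the minimum at the reactant end of the path, by 3.4 kcal/mol. By the same calculation, going from B3LYP-D3(BJ)/def2-SVP to ωB97M-V/def2-TZVP//B3LYP-D3(BJ)/def2-SVP, in electronic energy in the gas phase, raises the barrier, counted from the minimum at the reactant end of the path, by 6.1 kcal/mol.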